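On the left of the arrow stand two partners, `CC(C)(C)C=[C:4]=[O:1]` and `O=[C:3]=[CH:9]Cl`. In each of them one carbon sits between two double bonds. C4 lies between O1 and a carbon that bears a hydrogen and a tert-butyl group, so the tert-butyl group stands one carbon away from the reacting atom C4. C3 lies between an oxygen and C9. The chlorine sits directly on C9, which also keeps its hydrogen.

What has to happen to these atoms? C9-C4 forms and C3-O1 forms, and no bond breaks outright. C4-O1 drops to a single bond, and C9-C3 drops to a single bond. The structure on the right, `CC(C)(C)/C=[C:4]1\[O:1][C:3](=O)[C@H:9]1Cl`, has a four-membered ring. The carbon with the tert-butyl group stays outside that ring as an alkylidene carbon, double-bonded to C4, and the oxygen on C3 stays outside it as a carbonyl oxygen.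

The step drawn here, read from left to right, is a [2+2] cycloaddition of two ketenes to a 4-alkylidene beta-lactone (the diketene type).

From the structures alone, what would one expect? The forecaster pictured each ketene as polarized, with a nucleophilic terminal carbon and an electrophilic central carbon. The forecaster thought the oxygen O1 would be a weak nucleophile. The chlorine was expected to make C3 keener as an electrophile. C9 should stay the best nucleophilic centre, and the forecaster expected it to attack C4. The tert-butyl group should leave that attack open. C3-O1 was expected to close only afterward, once charge had gathered on the oxygen end and C3 had bent.

The forecaster expected the two bonds to progress unequally, yet it judged that no separate intermediate should appear. It concluded that the path should run in one stage. On the height of the barrier, the forecaster reasoned that the chlorine would lower it and that bending both partners would raise it. The forecaster judged that the transition state should sit near the middle of the path.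

Before any energy is named, the terms need fixing. Barriers are counted from the complex of the two partners; unless something else is named they are given in electronic energy, in the gas phase, at B3LYP-D3(BJ)/def2-SVP. By bond order is meant the Wiberg bond order in the IAO basis.

On the way up, the atoms to watch are C9 and C4 in one pair, C3 and O1 in the other. 24% into the stretch of the path in which the bonds change, the electronic energy at B3LYP-D3(BJ)/def2-SVP in the gas phase stands at 21.1 kcal/mol above the complex of the two partners; C9-C4 is 1.97 Å long (bond order 0.34), C3-O1 is 2.46 Å long (0.08).

How high is the top of the climb? The calculation arrives at a barrier in electronic energy above the complex of the two partners at B3LYP-D3(BJ)/def2-SVP in the gas phase that comes to 22.4 kcal/mol. Beside it stands a barrier in electronic energy above the complex of the two partners at ωB97M-V/def2-TZVP//B3LYP-D3(BJ)/def2-SVP in the gas phase that comes to 22.7 kcal/mol. On the height, the blind forecast of 22.0 kcal/mol for the barrier in electronic energy above the complex of the two partners at B3LYP-D3(BJ)/def2-SVP in the gas phase was 0.4 kcal/mol too low, which counts as a hit.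

Where on the path does that summit stand? The transition state comes at 32% of the stretch of the path in which the bonds change. The blind forecast that the transition state would be central does not hold: judged by how far the bond changes have come, the transition state is early.

Do the two new bonds change together, or one after the other? At the saddle point, C9-C4 is further along than C3-O1 at the transition state. Over the whole stretch, C9-C4 reaches half of its change at 32% of the stretch of the path in which the bonds change, and C3-O1 reaches half of its change at 64% of that stretch. The blind forecast that C9-C4 would change before C3-O1 along the path holds: along the path C3-O1 lags behind C9-C4.

Does anything divide the path into parts? The forecast that the path would run in one stage holds: the path runs in one stage.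

Now look once more at the same two pairs of atoms. 100% into the stretch of the path in which the bonds change, the electronic energy at B3LYP-D3(BJ)/def2-SVP in the gas phase stands at 13.5 kcal/mol below the complex of the two partners; C9-C4 is 1.51 Å long (bond order 0.96), C3-O1 is 1.42 Å long (0.93). At 100% of that stretch the path is not yet at its end: the energy there lies 13.2 kcal/mol above the minimum at the product end of the path. The step has a -26.7 kcal/mol reaction energy in electronic energy between the minima at the two ends of the path at B3LYP-D3(BJ)/def2-SVP in the gas phase.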